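`[N-:4]=[N+:8]=[O:3].CCC/[CH:1]=[CH:6]\C`

Notes to self. On the alkene, C1 carries a propyl group and C6 a methyl group, each carbon with one hydrogen, and the two groups are drawn cis across the C1-C6 double bond. The step as drawn: `[N-:4]=[N+:8]=[O:3].CCC/[CH:1]=[CH:6]\C>>CCC[C@@H:1]1[O:3][N:8]=[N:4][C@@H:6]1C`. The step drawn here, read from left to right, is a 1,3-dipolar cycloaddition of nitrous oxide to an alkene. On the left stand two molecules: the alkene and nitrous oxide, a chain of three atoms with N8 in the middle, the formal negative charge on N4 and the formal positive charge on N8. On the right stands one neutral molecule, a five-membered ring of O3, N8, N4, C6 and C1. New on the product side are O3-C1 and N4-C6: the oxygen end of the chain bonds to the propyl-bearing carbon, the terminal nitrogen to the methyl-bearing carbon. C1-C6 drops to a single bond, and O3-N8 drops to a single bond. In the product, C1 and C6 are both drawn as stereocentres. One set of geometries, optimised at B3LYP-D3(BJ)/def2-SVP, serves both levels; a reaction energy is the difference between the separate, relaxed molecules of the two sides; the comparison is of electronic energies in the gas phase. The reaction energy of this step is -9.3 kcal/mol at B3LYP-D3(BJ)/def2-SVP, -5.6 kcal/mol at B3LYP-D3(BJ)/def2-TZVP, a shift of +3.7 kcal/mol. In this class, with 284 steps counted, the shift has a median of +4.0 kcal/mol, eight of ten from +3.4 kcal/mol to +4.7 kcal/mol; among those counted, this step lies inside that span. As to a further step of the class, add 4.0 kcal/mol to its reaction energy at B3LYP-D3(BJ)/def2-SVP to estimate the one at B3LYP-D3(BJ)/def2-TZVP, allowing 0.7 kcal/mol, that span's farthest reach from its median; that margin is on the change of level alone. On this step: -9.3 kcal/mol plus 4.0 kcal/mol gives -5.3 kcal/mol, against -5.6 kcal/mol at B3LYP-D3(BJ)/def2-TZVP; the difference, 0.3 kcal/mol, is inside the margin; the rule aside, 3.7 kcal/mol separates the value at B3LYP-D3(BJ)/def2-SVP from the value at B3LYP-D3(BJ)/def2-TZVP.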